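Which bonds have to be made and which broken in `COCc1ccc([C:5]#[N+:9][S-:1])cc1.Cl[C:3]#[CH:8]>>COCc1ccc(-[c:5]2[n:9][s:1][cH:8][c:3]2Cl)cc1`?

The bonds to make are C5-C3 and S1-C8, and the ones to open are the triple bonds C5-N9 and C3-C8, which remain as ring bonds. The step drawn here, read from left to right, is a 1,3-dipolar cycloaddition of a nitrile sulfide to an alkyne.

On the left stands `COCc1ccc([C:5]#[N+:9][S-:1])cc1`, a benzene ring with two groups opposite each other: a methoxymethyl group and the nitrile sulfide unit. In that unit, C5 is attached to the benzene ring and joined by its triple bond to N9, which carries a formal positive charge. N9 is singly bonded to S1, which carries a formal negative charge. Beside it stands `[CH:8]#[C:3]Cl`, an alkyne of two carbons, in which C3 bears the chlorine atom and C8 bears the hydrogen atom.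

On the right stands one molecule, `COCc1ccc(-[c:5]2[n:9][s:1][cH:8][c:3]2Cl)cc1`, an isothiazole whose ring has five members: one sulfur, one nitrogen and three carbons. Going round that ring, the atoms run S1, N9, C5, C3, C8 and back to S1. The carbon bearing the benzene ring and the carbon bearing chlorine are now neighbours, joined through C5-C3. The carbon bearing hydrogen is now bonded to sulfur through S1-C8. The formal charges of the left side have no counterpart in the drawing on the right.

Electronic energies in the gas phase are used throughout; a reaction energy is the difference between the separate, relaxed molecules of the two sides; both levels are run on one set of geometries, from B3LYP-D3(BJ)/def2-SVP. This step's reaction energy is -82.9 kcal/mol at M06-2X/def2-TZVP and -90.2 kcal/mol at ωB97M-V/def2-TZVP: the reaction energy shifts by -7.3 kcal/mol. For this class (396 counted steps), the shift has its median at -6.8 kcal/mol; -7.8 kcal/mol to -5.9 kcal/mol holds eight of ten; this step is among those counted and lies inside that span. As to a further step of the class, the reaction energy at ωB97M-V/def2-TZVP is estimated as the one at M06-2X/def2-TZVP less 6.8 kcal/mol, give or take 1.0 kcal/mol (how far the span above reaches from its median); such a margin covers the move from one level to the other and says nothing of the error left at the second. Applied to this step, the rule turns -82.9 kcal/mol into -89.7 kcal/mol (less 6.8 kcal/mol), where ωB97M-V/def2-TZVP gives -90.2 kcal/mol; the difference, 0.5 kcal/mol, is inside the margin.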